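Which bonds have to be made and broken in `FC(F)(F)C(F)(F)[C:1](/[CH:3]=[CH:2]\[CH:4]=[CH2:7])=[O:5]>>FC(F)(F)C(F)(F)[C:1]1=[CH:3][CH:2]=[CH:4][CH2:7][O:5]1`?

The step drawn here, read from left to right, is a 6 pi electrocyclic ring closure.

One bond has to be made, C7-O5, and no pair of bonded atoms comes apart altogether. The reactant is an open-chain ketone: C1 is the carbonyl carbon, O5 its oxygen, and a chain of four carbons, C3, C2, C4 and C7, runs out from C1 and ends in a methylene group at C7. That chain holds two carbon-carbon double bonds, C2-C3 and C7-C4, and C1 and C4 stand cis across C2-C3 as drawn. The product is a six-membered ring of one oxygen and five carbons, a cyclic enol ether closed by the new bond C7-O5. In the product C1-O5 drops to a single bond, and C3-C1 rises to a double bond. C2-C3 drops to a single bond, C4-C2 rises to a double bond, and C7-C4 drops to a single bond. C7 is a doubly bonded methylene end in the reactant and a saturated ring carbon in the product. At the reacting atoms, C7 carries only hydrogen and O5 carries no group of its own. The pentafluoroethyl group stands on C1, the carbon bonded to O5.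

The geometries, the harmonic frequencies and the energies all come from one level, B3LYP-D3(BJ)/def2-SVP in the gas phase; each reaction energy is the difference between the reactant and the product, each at its lowest located minimum: what the product side has, less what the reactant side has; in this class one molecule becomes another; each species counts as an ideal gas at 1 atm, 298.15 K. This step's reaction energy is -1.9 kcal/mol in electronic energy and 0.9 kcal/mol in free energy: a correction of +2.8 kcal/mol. The number of molecules stays the same, so translation and nearly all rotation carry over: the entropy term alone comes to +1.9 kcal/mol; beside the entropy term stands +0.9 kcal/mol of zero-point energy and thermal enthalpy. Over all 14,077 computed steps in which one molecule becomes another, whatever their class, none larger than 26 non-hydrogen atoms, the median of the corrections is 0.0 kcal/mol and four in five fall between -1.7 kcal/mol and +2.8 kcal/mol; a step of an unknown class can go by its electronic reaction energy alone, give or take 2.8 kcal/mol. Set apart as this class, 178 counted steps show a median correction of +3.2 kcal/mol, with +2.7 kcal/mol to +3.6 kcal/mol for four in five; this step's own correction lies inside that range. The finer rule puts the reaction energy in free energy of a further step of the class at its electronic reaction energy plus 3.2 kcal/mol, margin 0.5 kcal/mol, as far as that range reaches from the median; such a margin covers the correction alone and says nothing of how accurate either reaction energy is. This step by the coarser rule: -1.9 kcal/mol unchanged, against 0.9 kcal/mol from the calculation, a gap of 2.8 kcal/mol, inside that rule's margin of 2.8 kcal/mol. By the class's rule the estimate is -1.9 kcal/mol plus 3.2 kcal/mol, or 1.3 kcal/mol: a gap of 0.4 kcal/mol to the computed 0.9 kcal/mol, inside that rule's margin of 0.5 kcal/mol; here the class's rule comes nearer.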